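`Clc1ccc(/[CH:9]=[S+:1]/[O-:6])cc1.FC(F)(F)[C:5]#[CH:4]>>FC(F)(F)[C:5]1=[CH:4][C@H:9](c2ccc(Cl)cc2)[S:1][O:6]1`

`Clc1ccc(/[CH:9]=[S+:1]/[O-:6])cc1.C[C:5]#[CH:4]>>C[C:5]1=[CH:4][C@H:9](c2ccc(Cl)cc2)[S:1][O:6]1`

The two reactions shown share their class: either one, taken from left to right as drawn, is a 1,3-dipolar cycloaddition of a sulfine (a thiocarbonyl oxide) to an alkyne.

Same in both reactions: the left-hand side holds the sulfine, in which C9 carries a hydrogen and a chlorophenyl group and is double-bonded to S1, and S1 is bonded to O6. S1 has a formal positive charge, O6 a formal negative one. Beside it stands an alkyne, with C4 triple-bonded to C5 and a hydrogen on C4. The right-hand side of each reaction is one neutral molecule, built on a five-membered ring of C5, C4, C9, S1 and O6.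

The bond changes are the same for both members. C9-C4 forms and O6-C5 forms: two new bonds, and they link the two molecules of the left-hand side into the ring. C9-S1 drops to a single bond. C4-C5 is a triple bond on the left and a double bond on the right. As drawn, no bond is gone outright, while the two formal charges are gone.

One group is changed: the trifluoromethyl member has a trifluoromethyl group where the methyl member has a methyl group. On the left-hand side, this group is bonded to the alkyne carbon C5. On the right-hand side, it is bonded to the ring carbon C5, which holds the new bond to O6 and the double bond to C4. In both members, then, it stands directly on an atom whose bonds change.

Reaction energies are ranked with their signs, the more negative being the lower, and not ranked at 1.0 kcal/mol or less apart; what is compared throughout is the reaction energy at B3LYP-D3(BJ)/def2-SVP in the gas phase; the four numbers rest on the structures optimised at B3LYP-D3(BJ)/def2-SVP, on which the harmonic frequencies are computed at the same level; either member's reaction energy is a difference between the separate, relaxed molecules of the two sides: right-hand side less left-hand side; the zero-point-corrected energy of a molecule is its electronic energy together with what its harmonic vibrations hold at absolute zero.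

In electronic energy the reaction energy of the trifluoromethyl member is -65.6 kcal/mol and that of the methyl member -62.5 kcal/mol: the trifluoromethyl member is lower in reaction energy by 3.1 kcal/mol.

Taken in the zero-point-corrected energy, the reaction energy is -61.5 kcal/mol in the trifluoromethyl member's case and -58.0 kcal/mol in the methyl member's; the trifluoromethyl member's reaction energy is the lower of the two, by 3.5 kcal/mol.

Subtracting the trifluoromethyl member's reaction energy from the methyl member's gives the energy of a formal exchange: the methyl member's reaction forwards, the trifluoromethyl member's backwards.

As the kind of energy changes, the trifluoromethyl member's reaction energy shifts by +4.1 kcal/mol, the methyl member's by +4.5 kcal/mol: the difference goes from +3.1 kcal/mol to +3.5 kcal/mol, a change of 0.4 kcal/mol.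

From 461 reactions of this class 566 pairs were formed and counted: a pair's difference changes by a median of 0.2 kcal/mol, against 4.3 kcal/mol for a reaction energy alone, both as sizes; in eight pairs out of ten the change is 0.3 kcal/mol or less; a lower member can be named in electronic energy in 435 pairs: in the zero-point-corrected energy the same member is lower in 422, the other in none, and the call is too close in 13; this pair is part of that count.

On a further pair from this class, take the difference in the zero-point-corrected energy to be its value in electronic energy: within 0.3 kcal/mol of that value eight times out of ten; in 422 of the 435 ranked pairs the lower member stays the same; for a single reaction energy the median shift is 4.3 kcal/mol, two times the difference's 0.2 kcal/mol or more; the accuracy of the harmonic treatment is not what these counts test.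

In this pair the difference changes by 0.4 kcal/mol, outside the rule's 0.3 kcal/mol; in electronic energy as in the zero-point-corrected energy, the lower reaction energy belongs to the trifluoromethyl member.

How often such an estimate holds was counted on some computed cases of the class; for further cases it may hold less often.

Oxidised sulfur needs a larger basis than def2-SVP. B3LYP-D3(BJ)/def2-SVP puts the electronic reaction energies too low: on the same geometries ωB97M-V/def2-TZVP gives -56.2 kcal/mol for the trifluoromethyl member and -53.5 kcal/mol for the methyl member.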